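`C/[N+:3]([O-:5])=[CH:7]/c1ccc(F)cc1.FC(F)[C:9]#[CH:4]`

On the left of the reaction, N3 carries a methyl group and a formal positive charge, and its neighbour O5 carries a formal negative charge. N3 is double-bonded to C7, which bears one hydrogen and a phenyl ring with fluorine in the para position. The second partner is a terminal alkyne: C4 bears one hydrogen, and C9 bears a difluoromethyl group. The reaction as drawn is `C/[N+:3]([O-:5])=[CH:7]/c1ccc(F)cc1.FC(F)[C:9]#[CH:4]>>C[N:3]1[O:5][CH:4]=[C:9](C(F)F)[C@H:7]1c1ccc(F)cc1`. As drawn, from left to right, this step is a 1,3-dipolar cycloaddition of a nitrone to an alkyne.

Reading across the arrow, two bonds form, C7-C9 and O5-C4. They close a five-membered ring made of N3, O5, C4, C9 and C7. The difluoromethyl group stays on C9, so in the ring it stands next to C7 and its fluorophenyl group, while the hydrogen on C4 stands next to O5. C7-N3 drops to a single bond. C9-C4, a triple bond on the left, is a double bond on the right. N3-O5 is drawn as a single bond on both sides. The methyl group stays on N3, and the drawn product carries no formal charge on N3 or O5.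

The path is followed here through the lengths and orders of the two new bonds. Bond orders are Wiberg bond orders in the IAO basis. Unless something else is named, an energy here is an electronic energy at B3LYP-D3(BJ)/def2-SVP in the gas phase and a barrier is counted from the complex of the two partners. The atoms to watch are C7 and C9, and O5 and C4. 26% of the way along the stretch of the path in which the bonds change, the electronic energy at B3LYP-D3(BJ)/def2-SVP in the gas phase lies 13.0 kcal/mol above the complex of the two partners; C7-C9 measures 2.44 Å (bond order 0.14), O5-C4 measures 2.17 Å (0.21).

Where does the transition state lie? The transition state is reached at 42% of the stretch of the path in which the bonds change. How high is it? The step has a barrier that comes to 15.5 kcal/mol in electronic energy above the complex of the two partners at B3LYP-D3(BJ)/def2-SVP in the gas phase. Beside it stands a barrier that comes to 17.8 kcal/mol in electronic energy above the complex of the two partners at ωB97M-V/def2-TZVP//B3LYP-D3(BJ)/def2-SVP in the gas phase. Is this transition state early or late? Early or late is judged here by the bond orders: on average the two forming bonds have come 32% of their way at the transition state (early under 40%, late over 60%), which makes it early; the place on the way, in per cent of the stretch, is a second measure. The path has a single stage.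

Past the transition state, the pairs to read are again C7 with C9 and O5 with C4. 75% of the way along the stretch of the path in which the bonds change, the electronic energy at B3LYP-D3(BJ)/def2-SVP in the gas phase lies 4.0 kcal/mol below the complex of the two partners; C7-C9 measures 1.87 Å (bond order 0.73), O5-C4 measures 1.62 Å (0.84). The path goes on beyond the point at 75% of that stretch: the energy there is still 37.2 kcal/mol above the minimum at the product end of the path. The calculation gives a reaction energy that comes to -41.2 kcal/mol in electronic energy between the minima at the two ends of the path at B3LYP-D3(BJ)/def2-SVP in the gas phase.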